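`C[C:4]([CH:3]=[CH2:2])=[CH2:8].c1ccc([CH:7]=[S:9])cc1>>C[C:4]1=[CH:3][CH2:2][S:9][C@H:7](c2ccccc2)[CH2:8]1`

`O=C[C:4]([CH:3]=[CH2:2])=[CH2:8].c1ccc([CH:7]=[S:9])cc1>>O=C[C:4]1=[CH:3][CH2:2][S:9][C@@H:7](c2ccccc2)[CH2:8]1`

Read from left to right, both reactions drawn here are of one class: each is a hetero-Diels-Alder reaction of a diene with a thiocarbonyl compound.

The single change between the two structures is the group on C4: the methyl member carries a methyl group at that carbon, the formyl member a formyl group. Each diene is a chain of four carbons, with double bonds at C8-C4 and C3-C2 and a single bond at C4-C3. The partner is the same molecule in both members: thiobenzaldehyde, in which C7 bears a phenyl group and is double-bonded to S9. Two bonds form in each reaction: C8-C7 joins one end of the diene to the thiocarbonyl carbon, and C2-S9 joins the other end to sulfur. No bond breaks outright. C8-C4, C3-C2 and C7-S9 each drop to a single bond, and C4-C3 rises to a double bond. The changed group therefore sits on an inner carbon of the diene, an atom that forms neither new bond and stands directly next to C8, which does. Each product is a six-membered ring of five carbons and one sulfur, with S9 bonded to C2 and C7 and a double bond between C4 and C3. The phenyl group remains on C7, and the methyl or formyl group remains on C4.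

Every barrier below is an electronic energy at B3LYP-D3(BJ)/def2-SVP; the zero of both barriers is the separated molecules; at 1.0 kcal/mol or less a gap counts as too close to call; each structure is the one optimised in the gas phase, with the solvent model added by a single-point calculation.

The methyl member's barrier stands at 4.8 kcal/mol and the formyl member's at 2.7 kcal/mol in the gas phase: the two lie 2.1 kcal/mol apart, and the formyl member has the lower barrier.

In a conductor-like polarizable continuum model of acetonitrile the barrier is 5.2 kcal/mol for the methyl member and 3.5 kcal/mol for the formyl member; the gap is 1.7 kcal/mol, and the lower barrier is the formyl member's.

The barriers move by +0.4 kcal/mol for the methyl member and by +0.8 kcal/mol for the formyl member between the gas phase and the conductor-like model of acetonitrile; the formyl member's barrier less the methyl member's makes a gap of -2.1 kcal/mol before the change and of -1.7 kcal/mol after, a move of 0.4 kcal/mol.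

Across 80 counted pairs of 107 reactions in this class, 0.8 kcal/mol is the median size of a barrier's move and 0.4 kcal/mol that of a gap's; eight of ten gaps move by 0.7 kcal/mol or less; of the 57 pairs whose gap is called in the gas phase, the order in the conductor-like model of acetonitrile is the same in 55, the reverse in none and too close to call in 2; this pair is among those counted.

When a further pair of the class is taken up, the estimate of the gap in the conductor-like model of acetonitrile is the gap in the gas phase, to within 0.7 kcal/mol in eight cases of ten; a barrier by itself moves by 0.8 kcal/mol in the median, at least twice as far as a gap (0.4 kcal/mol); what is counted is what the change of medium does to a pair's gap, not the error of the continuum model.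

For this pair the gap's move is 0.4 kcal/mol: within the 0.7 kcal/mol that covers eight cases of ten; the pair's order holds: the formyl member has the lower barrier in the gas phase and in the conductor-like model of acetonitrile.

How often such an estimate holds was counted on some computed cases of the class; for further cases it may hold less often.

Each member's transition state is the exo one; the endo paths are not compared here.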